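`C[C:5]1=[CH:8]C[CH:6]=[CH:1]1.FC[CH:7]=[O:3]`

We begin with the ring of six reacting atoms at the saddle point, C8, C5, C1, C6, O3 and C7, and we write the whole reaction on the board so that we can walk around it: `C[C:5]1=[CH:8]C[CH:6]=[CH:1]1.FC[CH:7]=[O:3]>>C[C:5]1=[CH:1][C@@H:6]2C[C@H:8]1[C@@H:7](CF)[O:3]2`. As drawn, from left to right, this step is a hetero-Diels-Alder reaction of a diene with a heterodienophile. The saddle point is exo.

Reading the drawing, we find a methyl group on C5 and a fluoromethyl group on C7. Two bonds form: C8-C7 and C6-O3. C5-C1 rises to a double bond. C8-C5 drops to a single bond, C1-C6 drops to a single bond, and C7-O3 drops to a single bond.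

We locate this saddle point, and the minima on both sides, by optimising at B3LYP-D3(BJ)/def2-SVP in the gas phase. Every other level we visit today is a single point on those structures. Two questions now stand on the board. How high is the barrier at each level, and what is the reaction energy? And how far does each level stand from the level of the optimisation?

Here the level is B3LYP-D3(BJ)/def2-SVP in the gas phase, energies are told in electronic energy and a barrier is measured from the separated molecules, save where something else is named. Our starting entry is a 12.0 kcal/mol barrier above the separated molecules, in electronic energy at B3LYP-D3(BJ)/def2-SVP in the gas phase. For the whole step we note a reaction energy that comes to -14.2 kcal/mol between the separate, relaxed molecules of the two sides, in electronic energy at B3LYP-D3(BJ)/def2-SVP in the gas phase.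

Now we hold the structures still and change the level, taking one name at a time. We turn to B3LYP/6-31G(d). On the board goes a 17.9 kcal/mol barrier above the separated molecules, in electronic energy at B3LYP/6-31G(d)//B3LYP-D3(BJ)/def2-SVP in the gas phase. Beside it we write a reaction energy that comes to -8.4 kcal/mol between the separate, relaxed molecules of the two sides, in electronic energy at B3LYP/6-31G(d)//B3LYP-D3(BJ)/def2-SVP in the gas phase. Going from B3LYP-D3(BJ)/def2-SVP to B3LYP/6-31G(d)//B3LYP-D3(BJ)/def2-SVP, in electronic energy in the gas phase, raises the barrier, counted from the separated molecules, by 5.9 kcal/mol.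

Then we keep that basis set and turn to B3LYP-D3(BJ)/6-31G(d). Its entry is an 11.0 kcal/mol barrier above the separated molecules, in electronic energy at B3LYP-D3(BJ)/6-31G(d)//B3LYP-D3(BJ)/def2-SVP in the gas phase. Next to it stands a reaction energy that comes to -14.9 kcal/mol between the separate, relaxed molecules of the two sides, in electronic energy at B3LYP-D3(BJ)/6-31G(d)//B3LYP-D3(BJ)/def2-SVP in the gas phase.

Now we change functional and basis set in one move, to M06-2X/def2-TZVP. The entry here is a 17.1 kcal/mol barrier above the separated molecules, in electronic energy at M06-2X/def2-TZVP//B3LYP-D3(BJ)/def2-SVP in the gas phase. We pair it with a reaction energy that comes to -14.3 kcal/mol between the separate, relaxed molecules of the two sides, in electronic energy at M06-2X/def2-TZVP//B3LYP-D3(BJ)/def2-SVP in the gas phase. Going from B3LYP-D3(BJ)/def2-SVP to M06-2X/def2-TZVP//B3LYP-D3(BJ)/def2-SVP, in electronic energy in the gas phase, raises the barrier, counted from the separated molecules, by 5.1 kcal/mol.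

The last entry on our list is a 16.4 kcal/mol barrier above the separated molecules, in electronic energy at ωB97X-D/6-311+G(d,p)//B3LYP-D3(BJ)/def2-SVP in the gas phase. Under it we put a reaction energy that comes to -13.3 kcal/mol between the separate, relaxed molecules of the two sides, in electronic energy at ωB97X-D/6-311+G(d,p)//B3LYP-D3(BJ)/def2-SVP in the gas phase. Going from B3LYP-D3(BJ)/def2-SVP to ωB97X-D/6-311+G(d,p)//B3LYP-D3(BJ)/def2-SVP, in electronic energy in the gas phase, raises the barrier, counted from the separated molecules, by 4.4 kcal/mol.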